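`COC(=O)C[C:7]1=[CH:8][C@H:3]([SiH3:1])[CH:9]=[CH:6]1`

Take the molecule as drawn and begin with what sits on the ring. The ring has five carbon atoms and two double bonds. C3 carries the silyl group and one hydrogen, and its ring neighbours C8 and C9 each carry one hydrogen. C7 carries the side chain, a methylene link to the ester group. Here is the step: `COC(=O)C[C:7]1=[CH:8][C@H:3]([SiH3:1])[CH:9]=[CH:6]1>>COC(=O)C[C:7]1=[CH:6][C@@H:9]([SiH3:1])[CH:3]=[CH:8]1`. The step drawn here, read from left to right, is a [1,5]-sigmatropic shift of a silyl group around a cyclopentadiene ring.

Now read the changes off the drawing. Si1-C3 breaks and Si1-C9 forms as a new bond. C7-C8 and C9-C6 each drop to a single bond, while C3-C8 and C6-C7 each rise to a double bond.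

What would one expect from these structures alone? The forecaster reasoned that silicon could bridge two carbons at once through a diffuse valence orbital. It reasoned that the long, fairly weak carbon-silicon bond should cost little to stretch. A low barrier should follow. The forecaster argued that reactant and product were the same compound with the silyl group shifted relative to the side chain. That near-degeneracy should place the transition state close to the midpoint of the path. A bridging silicon should form the new bond as it gives up the old one. The forecaster expected both bond changes to run together in one smooth stage with one saddle.

So let us walk along the path. You need two conventions for this. For the energies, unless something else is named, an energy here is an electronic energy at B3LYP-D3(BJ)/def2-SVP in the gas phase, and a barrier is counted from the minimum at the reactant end of the path. For the bonds, charges are IAO charges and bond orders are Wiberg bond orders in the IAO basis.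

Start with the two bonds at silicon, Si1-C9 and Si1-C3: 1% into the stretch of the path in which the bonds change, the electronic energy at B3LYP-D3(BJ)/def2-SVP in the gas phase stands at 2.2 kcal/mol above the minimum at the reactant end of the path; Si1-C9 is 2.59 Å long (bond order 0.07), Si1-C3 is 1.94 Å long (0.77).

Where does the transition state lie? The transition state lies at 51% of the stretch of the path in which the bonds change. The blind forecast that the transition state would be central holds: judged by how far the bond changes have come, the transition state is central.

How high is the climb to that point? The calculation gives a barrier in electronic energy above the minimum at the reactant end of the path at B3LYP-D3(BJ)/def2-SVP in the gas phase that comes to 14.0 kcal/mol. Right beside it stands a barrier in electronic energy above the minimum at the reactant end of the path at ωB97M-V/def2-TZVP//B3LYP-D3(BJ)/def2-SVP in the gas phase that comes to 12.7 kcal/mol. As for the height, the blind forecast of 14.0 kcal/mol for the barrier in electronic energy above the minimum at the reactant end of the path at B3LYP-D3(BJ)/def2-SVP in the gas phase came out exactly right, which counts as a hit.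

Now take each of the two silicon bonds in turn. Si1-C9 reaches half of its change at 50% of the stretch of the path in which the bonds change, and Si1-C3 reaches half of its change at 51% of that stretch. On the sequence of the two, the blind forecast that the two bonds would change together along the path is left without a verdict here. The forecast that the path would run in one stage holds: along the path the bonds change in one stage.

On the far side of the saddle, look again at Si1-C9 and Si1-C3: 73% into the stretch of the path in which the bonds change, the electronic energy at B3LYP-D3(BJ)/def2-SVP in the gas phase stands at 8.4 kcal/mol above the minimum at the reactant end of the path; Si1-C9 is 1.99 Å long (bond order 0.70), Si1-C3 is 2.37 Å long (0.16). At 73% of that stretch the path is not yet at its end: the energy there lies 8.4 kcal/mol above the minimum at the product end of the path. The step has a reaction energy in electronic energy between the minima at the two ends of the path at B3LYP-D3(BJ)/def2-SVP in the gas phase that comes to 0.0 kcal/mol.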